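What barrier and what reaction energy do three levels of theory give for the step `[H]/[N:4]=[CH:6]\N.C[CH2:7][CH:9](C)[NH2:1]>>[H]/[N:1]=[CH:9]\C.C[CH2:7][CH:6](N)[NH2:4]`?

In `[H]/[N:4]=[CH:6]\N`, C6 carries a hydrogen and an amino group and is doubly bonded to N4, which bears one hydrogen. In `C[CH2:7][CH:9](C)[NH2:1]`, C9 carries a hydrogen, a methyl group, the amino nitrogen N1 and the ethyl group that is attached through its methylene carbon C7. N1 bears H1 and one further hydrogen.

Reading across the arrow, C6-C7 forms and N4-H1 forms, while C7-C9 breaks and H1-N1 breaks. C9-N1 rises to a double bond, and C6-N4 drops to a single bond. The ethyl group has passed from C9 to C6, and H1 has passed from N1 to N4. At the saddle point the reacting atoms form a ring of six atoms: N1, H1, N4, C6, C7 and C9.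

The saddle point and the minima on both sides were optimised at B3LYP-D3(BJ)/def2-SVP. The two other levels in this answer are single points on those geometries. What does each level give for the barrier, what does it give for the reaction energy, and by how much does each single-point barrier differ from the barrier at the level of the geometries?

What follows is electronic energy at B3LYP-D3(BJ)/def2-SVP in the gas phase wherever nothing else is named, with each barrier counted from the separated molecules.

The account begins with the level that produced the structures. The calculation gives a barrier of 63.6 kcal/mol in electronic energy above the separated molecules at B3LYP-D3(BJ)/def2-SVP in the gas phase. Across the whole step, the same level yields a reaction energy of 8.8 kcal/mol in electronic energy between the separate, relaxed molecules of the two sides at B3LYP-D3(BJ)/def2-SVP in the gas phase.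

Next comes B3LYP/def2-SVP, which uses the same basis set. The single point on the saddle point yields a barrier of 71.1 kcal/mol in electronic energy above the separated molecules at B3LYP/def2-SVP//B3LYP-D3(BJ)/def2-SVP in the gas phase. For the two sides of the arrow, the single points yield a reaction energy of 8.6 kcal/mol in electronic energy between the separate, relaxed molecules of the two sides at B3LYP/def2-SVP//B3LYP-D3(BJ)/def2-SVP in the gas phase. The shift in the barrier can now be stated: going from B3LYP-D3(BJ)/def2-SVP to B3LYP/def2-SVP//B3LYP-D3(BJ)/def2-SVP, in electronic energy in the gas phase, raises the barrier, counted from the separated molecules, by 7.6 kcal/mol.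

The remaining level is M06-2X/def2-TZVP, with a different functional and a different basis set. Here the single point on the saddle point yields a barrier of 73.8 kcal/mol in electronic energy above the separated molecules at M06-2X/def2-TZVP//B3LYP-D3(BJ)/def2-SVP in the gas phase. For the two sides of the arrow, the result is a reaction energy of 7.9 kcal/mol in electronic energy between the separate, relaxed molecules of the two sides at M06-2X/def2-TZVP//B3LYP-D3(BJ)/def2-SVP in the gas phase. The shift in the barrier completes the answer: going from B3LYP-D3(BJ)/def2-SVP to M06-2X/def2-TZVP//B3LYP-D3(BJ)/def2-SVP, in electronic energy in the gas phase, raises the barrier, counted from the separated molecules, by 10.2 kcal/mol.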